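`[CH:5]#[N+:2][NH-:4].CC(C)O[CH:8]=[CH2:3]`

Which bonds have to be made and broken at C5, N2, N4, C3 and C8 in `[CH:5]#[N+:2][NH-:4].CC(C)O[CH:8]=[CH2:3]>>CC(C)O[C@H:8]1[NH:4][N:2]=[CH:5][CH2:3]1`, and what barrier does the step have?

The step drawn here, read from left to right, is a 1,3-dipolar cycloaddition of a nitrile imine to an alkene.

Two bonds have to be made: C5-C3 and N4-C8. None has to be broken outright, as drawn: every link already present between these atoms is still there in the product, some of them with a changed order.

Take the partners one at a time. The nitrile imine `[CH:5]#[N+:2][NH-:4]` is a chain of three heavy atoms. C5 carries one hydrogen and is joined by a triple bond to N2; N2 is joined by a single bond to N4, which also carries one hydrogen. The formal charges stand on the nitrogens, a positive charge on N2 and a negative charge on N4. The alkene `[CH2:3]=[CH:8]OC(C)C` has a double bond between C8 and C3. C3 is a methylene end with two hydrogens, while C8 carries one hydrogen and the oxygen of an isopropoxy group, the one substituent on this partner.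

C5 meets C3, and N4 meets C8. In the same step, C5-N2 drops to a double bond and C3-C8 drops to a single bond, while N2-N4 is drawn single on both sides. At the saddle point the reacting atoms form a ring of five atoms.

The product `CC(C)O[C@@H:8]1[CH2:3][CH:5]=[N:2][NH:4]1` is a neutral ring of five atoms, closed by the new bonds C5-C3 and N4-C8. C8 now bears N4 beside its isopropoxy group, and C3 has become a ring methylene.

Counted from the separated molecules: electronic energies, gas phase, geometries from B3LYP-D3(BJ)/def2-SVP throughout. 9.1 kcal/mol at M06-2X/def2-TZVP, 7.6 kcal/mol at ωB97M-V/def2-TZVP: this step's barrier moves by -1.5 kcal/mol between the two. The 173 steps of its class computed alike show -1.2 kcal/mol in the median for that change, eight of ten between -1.7 kcal/mol and -0.7 kcal/mol: this step lies inside that span. What to allow for on a next step of this class computed alike: 0.5 kcal/mol around the barrier at M06-2X/def2-TZVP with the class's median added, as in eight of ten or more of these steps. This step's own sum, 7.9 kcal/mol, misses its barrier at ωB97M-V/def2-TZVP by 0.3 kcal/mol: within the allowance; without the median added the miss is 1.5 kcal/mol; this step is itself among the 173 steps counted.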